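Exam question: for the step drawn here, how high is the barrier, and how far does the number differ from level to level?

In `O=[CH:9]O`, C9 carries a doubly bonded oxygen, a hydroxyl group and H9. In `C[C:1](O)=[C:6](C)C`, C1 carries a methyl group and a hydroxyl group, C6 carries two methyl groups, and a double bond joins the two carbons. The whole step is `O=[CH:9]O.C[C:1](O)=[C:6](C)C>>C[C:1](O)([C:9](=O)O)[CH:6](C)C`.

Reading the two sides against each other, two bonds form and one breaks: C1-C9 forms, C6-H9 forms, and C9-H9 breaks. C1-C6 drops to a single bond. In the product, C1 carries a methyl group, a hydroxyl group and a carboxylic acid group, while C6 carries two methyl groups and the former H9. At the saddle point, the reacting atoms C1, C6, H9 and C9 form a ring of four atoms.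

The saddle point and the minima on both sides were optimised at B3LYP-D3(BJ)/def2-SVP in gas phase. Every other level named in this answer is a single point on those geometries. Two questions are open. How high is the barrier at the geometry's own level? And what does each other level give, with what shift against that level?

Energies are given in electronic energy at B3LYP-D3(BJ)/def2-SVP in the gas phase, unless something else is named, and a barrier is counted from the separated molecules. For this step the calculation finds a 54.8 kcal/mol barrier in electronic energy above the separated molecules at B3LYP-D3(BJ)/def2-SVP in the gas phase.

Next comes a 61.2 kcal/mol barrier in electronic energy above the separated molecules at B3LYP/def2-SVP//B3LYP-D3(BJ)/def2-SVP in the gas phase. Going from B3LYP-D3(BJ)/def2-SVP to B3LYP/def2-SVP//B3LYP-D3(BJ)/def2-SVP, in electronic energy in the gas phase, raises the barrier, counted from the separated molecules, by 6.4 kcal/mol.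

The two remaining levels share one basis set, which differs from that of the geometry. The first of them comes out at a 57.2 kcal/mol barrier in electronic energy above the separated molecules at M06-2X/def2-TZVP//B3LYP-D3(BJ)/def2-SVP in the gas phase. Going from B3LYP-D3(BJ)/def2-SVP to M06-2X/def2-TZVP//B3LYP-D3(BJ)/def2-SVP, in electronic energy in the gas phase, raises the barrier, counted from the separated molecules, by 2.4 kcal/mol.

The second of them comes out at a 56.0 kcal/mol barrier in electronic energy above the separated molecules at ωB97M-V/def2-TZVP//B3LYP-D3(BJ)/def2-SVP in the gas phase. Going from B3LYP-D3(BJ)/def2-SVP to ωB97M-V/def2-TZVP//B3LYP-D3(BJ)/def2-SVP, in electronic energy in the gas phase, raises the barrier, counted from the separated molecules, by 1.2 kcal/mol.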